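What does it cost this radical to make one new carbon-carbon bond? Look at the step as drawn: `c1c(c(ccc1)Br)[C@H]1[C@@H]([C@@H](c2c[c:6]c(OC[CH:8]=[CH2:1])c(c2)CO)N(Cc2cccnc2)C(C1)=O)[N+]([O-])=O>>C(c1cccnc1)N1[C@H](c2cc(c3[c:6](c2)[CH2:1][CH:8]CO3)CO)[C@H]([C@H](c2c(Br)cccc2)CC1=O)[N+](=O)[O-]`. As drawn, the step is a six-membered ring closure by an aryl radical on an allyl group.

Which atoms react? In the reactant, C6 is the aryl carbon that carries the radical. Its neighbour in the ring bears the ether oxygen, and from that oxygen a methylene group leads to C8, which is double-bonded to the terminal carbon C1. The hydroxymethyl group stands on the other side of the oxygen-bearing carbon.

What has to change? C1-C6 forms, and C1-C8 drops to a single bond. You can count the new ring yourself: C6, C1, C8, the methylene carbon, the oxygen and the aryl carbon that bears it make six atoms. The product carries its unpaired electron on C8.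

So how far apart are the two reacting carbons at the transition state, and what has happened to the double bond there? The optimised structure shows C1-C6 measuring 2.35 Å in the transition structure, next to C1-C8 measuring 1.34 Å in the transition state. Set that beside the reactant, with C1-C8 at 1.32 Å at the path's start. In the product you find C1-C6 measuring 1.51 Å at the product end, alongside C1-C8 measuring 1.48 Å at the path's product end.

Now the energies: the measure is gas-phase free energy (298 K and 1 atm, low modes treated after Grimme), from the reactant-side minimum. Energies and structures come from a neural network potential, OrbMol v2. How high is the climb? The computation gives a barrier that comes to 4.1 kcal/mol. And where does the step finish? It comes with a -43.0 kcal/mol reaction energy from one end of the path to the other. The path began from a single initial conformer. The potential was trained to match ωB97M-V with def2-TZVPD.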